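In `Fc1cc(F)cc([C:9]2=[CH:4][CH:1]=[CH:3][CH2:2][S:8]2)c1>>Fc1cc(F)cc([C:9](/[CH:4]=[CH:1]\[CH:3]=[CH2:2])=[S:8])c1`, S8-C2 breaks, and no bond has to be made between atoms not yet joined. The ring of six atoms drawn on the left, S8, C9, C4, C1, C3 and C2, opens to a chain. Along that chain the double bonds shift: S8-C9 rises to a double bond, C2-C3 rises to a double bond, C1-C4 rises to a double bond, C3-C1 drops to a single bond and C4-C9 drops to a single bond. C9 carries the difluorophenyl ring in both structures. As drawn, from left to right, this step is a six-electron ring opening of a 2H-thiopyran, in which the bond from sulfur to the saturated ring carbon breaks, to an open-chain thiocarbonyl compound with a cis middle double bond.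

How high is the saddle point between these two structures, how much does that number differ from level to level, and what does the reaction energy come to? The saddle point and the minima on both sides were optimised at B3LYP-D3(BJ)/def2-SVP; every other level below is a single point on those geometries. The level is B3LYP-D3(BJ)/def2-SVP in the gas phase, the energies are given in electronic energy and a barrier is counted from the reactant at its lowest located minimum, unless something else is named.

The step costs a 27.4 kcal/mol barrier in electronic energy above the reactant at its lowest located minimum at B3LYP-D3(BJ)/def2-SVP in the gas phase. Two levels change the basis set alone. One of them gives a 27.3 kcal/mol barrier in electronic energy above the reactant at its lowest located minimum at B3LYP-D3(BJ)/6-31G(d)//B3LYP-D3(BJ)/def2-SVP in the gas phase. The other yields a 27.9 kcal/mol barrier in electronic energy above the reactant at its lowest located minimum at B3LYP-D3(BJ)/def2-TZVP//B3LYP-D3(BJ)/def2-SVP in the gas phase. Three levels remain, each with a functional of its own. The first of these gives a 33.8 kcal/mol barrier in electronic energy above the reactant at its lowest located minimum at M06-2X/def2-TZVP//B3LYP-D3(BJ)/def2-SVP in the gas phase. Next stands a 34.6 kcal/mol barrier in electronic energy above the reactant at its lowest located minimum at ωB97M-V/def2-TZVP//B3LYP-D3(BJ)/def2-SVP in the gas phase. The series closes with a 33.0 kcal/mol barrier in electronic energy above the reactant at its lowest located minimum at ωB97X-D/def2-SVP//B3LYP-D3(BJ)/def2-SVP in the gas phase.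

Now the energy of `C=C/C=C\C(=S)c1cc(F)cc(F)c1` against `Fc1cc(F)cc(C2=CC=CCS2)c1`. The starting value is a reaction energy of 16.1 kcal/mol in electronic energy between the reactant and the product, each at its lowest located minimum at B3LYP-D3(BJ)/def2-SVP in the gas phase. The two levels with another basis set supply a reaction energy of 15.6 kcal/mol in electronic energy between the reactant and the product, each at its lowest located minimum at B3LYP-D3(BJ)/6-31G(d)//B3LYP-D3(BJ)/def2-SVP in the gas phase and a reaction energy of 16.3 kcal/mol in electronic energy between the reactant and the product, each at its lowest located minimum at B3LYP-D3(BJ)/def2-TZVP//B3LYP-D3(BJ)/def2-SVP in the gas phase. From the next level comes a reaction energy of 20.6 kcal/mol in electronic energy between the reactant and the product, each at its lowest located minimum at M06-2X/def2-TZVP//B3LYP-D3(BJ)/def2-SVP in the gas phase. The one after it gives a reaction energy of 21.4 kcal/mol in electronic energy between the reactant and the product, each at its lowest located minimum at ωB97M-V/def2-TZVP//B3LYP-D3(BJ)/def2-SVP in the gas phase. The series ends with a reaction energy of 20.0 kcal/mol in electronic energy between the reactant and the product, each at its lowest located minimum at ωB97X-D/def2-SVP//B3LYP-D3(BJ)/def2-SVP in the gas phase.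

The barriers can now be set beside the one from the geometry's own level, in the same order of levels. The two basis sets come first: from B3LYP-D3(BJ)/def2-SVP to B3LYP-D3(BJ)/6-31G(d)//B3LYP-D3(BJ)/def2-SVP the barrier, counted from the reactant at its lowest located minimum, moves by 0.1 kcal/mol: the two values count as about the same; both barriers are in electronic energy in the gas phase. For the second of them, from B3LYP-D3(BJ)/def2-SVP to B3LYP-D3(BJ)/def2-TZVP//B3LYP-D3(BJ)/def2-SVP the barrier, counted from the reactant at its lowest located minimum, moves by 0.5 kcal/mol: the two values count as about the same; both barriers are in electronic energy in the gas phase. Among the remaining three, from B3LYP-D3(BJ)/def2-SVP to M06-2X/def2-TZVP//B3LYP-D3(BJ)/def2-SVP the barrier, counted from the reactant at its lowest located minimum, rises by 6.4 kcal/mol; both barriers are in electronic energy in the gas phase. Next, from B3LYP-D3(BJ)/def2-SVP to ωB97M-V/def2-TZVP//B3LYP-D3(BJ)/def2-SVP the barrier, counted from the reactant at its lowest located minimum, rises by 7.2 kcal/mol; both barriers are in electronic energy in the gas phase. Lastly, from B3LYP-D3(BJ)/def2-SVP to ωB97X-D/def2-SVP//B3LYP-D3(BJ)/def2-SVP the barrier, counted from the reactant at its lowest located minimum, rises by 5.6 kcal/mol; both barriers are in electronic energy in the gas phase.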